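`N/[CH:6]=[N:8]\N[CH:3]=[O:7]`

The bonds to be made and the bonds to be reduced join C3, O7, C6 and N8: `N/[CH:6]=[N:8]\N[CH:3]=[O:7]>>N[C@@H:6]1[O:7][C@@H:3]2N[N:8]21`. A carbon-nitrogen bond forms, a carbon-oxygen bond forms, a carbon-nitrogen double bond becomes a single bond and a carbon-oxygen double bond becomes a single bond: this step and the other members of its class, steps that start from one molecule, taken from two public data sets and computed anew, share this pattern of bonds. Of a structure only the changing bonds, and which of them have an atom in common, decide on membership; 8 non-hydrogen atoms is the largest member's size.

What is the reactant? It is an open chain of six non-hydrogen atoms, with no ring anywhere. At one end an amino group stands on C6, and C6 also carries one hydrogen and a double bond to N8. N8 bears no hydrogen; its other neighbour is an unlabelled nitrogen, which bears one hydrogen and links on to C3. C3 ends the chain as a formyl group, with one hydrogen and a double bond to the terminal oxygen O7.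

Which atoms have to meet? C3-N8 forms, joining the carbon of the formyl group to the nitrogen of the double bond. C6-O7 forms, joining the formyl oxygen to the carbon that bears the amino group. C3-O7 drops to a single bond, and C6-N8 drops to a single bond.

What is new in the product? It has a four-membered ring of C3, O7, C6 and N8, and this ring shares C3-N8 with a three-membered ring closed by the unlabelled nitrogen. C3 now bears two nitrogens and an oxygen beside its hydrogen, and C6 bears a ring oxygen and a ring nitrogen beside its amino group and hydrogen.

The geometries come from B3LYP-D3(BJ)/def2-SVP; the barriers, electronic energies in the gas phase, count from the minimum at the reactant end of the path. 70.4 kcal/mol at B3LYP/def2-SVP, 70.6 kcal/mol at B3LYP-D3(BJ)/def2-SVP: this step's barrier moves by +0.2 kcal/mol between the two. Of its class 36 steps are computed alike: for them that move has a median of -0.1 kcal/mol, and eight of ten lie between -0.9 kcal/mol and +0.3 kcal/mol: this step lies inside that span. A small median move, -0.1 kcal/mol: the allowance is what to mind; for a next step computed alike expect the barrier at B3LYP-D3(BJ)/def2-SVP within 0.8 kcal/mol of its barrier at B3LYP/def2-SVP plus the class's median: of the steps counted, eight of ten or more bear that out. If nothing is added, this step's barrier at B3LYP/def2-SVP is 0.2 kcal/mol off the one at B3LYP-D3(BJ)/def2-SVP; with the median added the sum reads 70.3 kcal/mol and misses by 0.3 kcal/mol: within the allowance; for this one step adding the median widens the miss. This step is itself among the 36 steps counted. B3LYP-D3(BJ)/def2-SVP puts this step's barrier too high: on the same geometries ωB97M-V/def2-TZVP gives 62.3 kcal/mol.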